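Student: How far apart do the two calculations put the barrier of this step, and what should I allow for on a next step of its kind?

Tutor: The bonds to make and break can be read from `C[NH:5][CH2:9][C:1](C)(C)[C:2]#N>>C[C:1](C)=[CH2:9].C[NH:5][C:2]#N`: N5-C2 has to form, while C1-C2 and C9-N5 have to break. The steps of one class all share one pattern of changing bonds between the same elements; in this step a carbon-nitrogen bond forms, a carbon-carbon bond breaks, a carbon-nitrogen bond breaks and a carbon-carbon single bond becomes a double bond; the members are steps that start from one molecule, taken from two public data sets and computed anew. Of a structure only the changing bonds, and which of them have an atom in common, decide on membership; 10 non-hydrogen atoms is the largest member's size.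

Now the molecules. The reactant, `C[NH:5][CH2:9][C:1](C)(C)[C:2]#N`, is an open chain with no ring in it. N5 is a secondary amine nitrogen carrying a methyl group and a hydrogen, and its third bond runs to the methylene carbon C9. C9 is bonded to C1, a quaternary carbon that also carries two methyl groups and C2. C2 is the carbon of the cyano group, triple-bonded to its nitrogen and attached to the chain through C1 alone. At the saddle point, N5, C9, C1 and C2 are the reacting atoms, and they form a ring of four atoms. The step gives two separate molecules. C1-C9 rises to a double bond in `C[C:1](C)=[CH2:9]`, where C1 bears the two methyl groups and C9 is a methylene end. N5-C2 is the new bond in `C[NH:5][C:2]#N`, where N5 bears a methyl group, a hydrogen and the cyano carbon C2.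

The geometries come from B3LYP-D3(BJ)/def2-SVP; the barriers, electronic energies in the gas phase, count from the minimum at the reactant end of the path. This step's barrier reads 72.0 kcal/mol at B3LYP-D3(BJ)/def2-SVP and 80.4 kcal/mol at ωB97M-V/def2-TZVP, a move by +8.4 kcal/mol. The class's own record, 419 steps computed alike: a median move of +3.8 kcal/mol, eight of ten from +0.7 kcal/mol to +7.7 kcal/mol: this step lies over the upper end of that span. Here the allowance outweighs the class's median move, +3.8 kcal/mol; what carries over to a next step computed alike is the barrier at B3LYP-D3(BJ)/def2-SVP plus the class's median, with an allowance of 3.9 kcal/mol, as an estimate of the barrier at ωB97M-V/def2-TZVP: eight of ten or more of the counted steps lay inside. On this step itself the barrier at B3LYP-D3(BJ)/def2-SVP lies 8.4 kcal/mol from the one at ωB97M-V/def2-TZVP; the median added brings it to 75.8 kcal/mol, 4.6 kcal/mol away: outside the allowance. The 419 steps counted include this step.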